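Right, the structures first. The step as drawn is `CNC[CH:5](C)[CH:8](O)[OH:7]>>[H]/[O+]=[C-:8]/[OH:7].CNC[CH2:5]C`. C8 carries two hydroxyl groups and the hydrogen H8. Its fourth neighbour is C5. C5 carries a methyl group, a hydrogen and a methylene group, and that methylene leads on to the nitrogen of the methylamino group.

I look at the right-hand side. There are two species there. One is the one-carbon unit around C8, and it keeps both oxygens. The other is the amine, with the former H8 now sitting on C5.

So I commit to the bond changes. C8-C5 breaks. C8-H8 breaks. C5-H8 forms. H8 passes from C8 to C5 in the same step, and C8 leaves the chain.

At the saddle point, three of the four named atoms form a ring, and a bond that changes lies outside it. The saddle point and the minima on both sides were optimised at B3LYP-D3(BJ)/def2-SVP.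

Now my questions. How high is this step? How far does the number differ from level to level? What does the dispersion term do to the barrier?

I begin with the level of the optimisation. Barriers are counted from the minimum at the reactant end of the path; unless something else is named they are given in electronic energy, in the gas phase, at B3LYP-D3(BJ)/def2-SVP. The calculation finds a 74.0 kcal/mol barrier in electronic energy above the minimum at the reactant end of the path at B3LYP-D3(BJ)/def2-SVP in the gas phase. For the two ends of the path, I take a reaction energy of 32.5 kcal/mol in electronic energy between the minima at the two ends of the path at B3LYP-D3(BJ)/def2-SVP in the gas phase.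

Next comes a single point on those structures. The step shows a 74.9 kcal/mol barrier in electronic energy above the minimum at the reactant end of the path at B3LYP/def2-SVP//B3LYP-D3(BJ)/def2-SVP in the gas phase. Its two ends give a reaction energy of 30.9 kcal/mol in electronic energy between the minima at the two ends of the path at B3LYP/def2-SVP//B3LYP-D3(BJ)/def2-SVP in the gas phase.

Now the dispersion term. At B3LYP-D3(BJ)/def2-SVP, in electronic energy, the D3(BJ) dispersion term moves the barrier, counted from the minimum at the reactant end of the path, by 0.8 kcal/mol, which counts as about the same.

The last one is again a single point on those structures. Here the step shows an 83.0 kcal/mol barrier in electronic energy above the minimum at the reactant end of the path at ωB97M-V/def2-TZVP//B3LYP-D3(BJ)/def2-SVP in the gas phase. Its two ends give a reaction energy of 31.7 kcal/mol in electronic energy between the minima at the two ends of the path at ωB97M-V/def2-TZVP//B3LYP-D3(BJ)/def2-SVP in the gas phase.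

What is the shift against the level of the optimisation? In electronic energy in the gas phase, the change from B3LYP-D3(BJ)/def2-SVP to ωB97M-V/def2-TZVP//B3LYP-D3(BJ)/def2-SVP raises the barrier, counted from the minimum at the reactant end of the path, by 9.0 kcal/mol.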